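Look at the drawing with me: `COC(=O)[C:9](C)=[N+:7]=[N-:8].C[C:2]#[C:6]C=O>>COC(=O)[C@@:9]1(C)[N:7]=[N:8][C:2](C)=[C:6]1C=O`. On the left, C9 carries a methyl group and the ester group, and it is double-bonded to N7, which is joined to N8. In the second molecule, C2 carries a methyl group, C6 carries the formyl group, and a triple bond joins the two. As drawn, from left to right, this step is a 1,3-dipolar cycloaddition of a diazo compound to an alkyne. What must change? Two bonds form, C9-C6 and N8-C2. C9-N7 drops to a single bond, and C6-C2 stands as a double bond in the product. Count the atoms of the new ring: C9, N7, N8, C2, C6, five in all.

Now the questions for today. How high is the barrier of this step? From which point do you count it? What becomes of the number when you change the level, and what when you put a medium around the molecules? You have one saddle point, and you will meet several numbers for it, each of them correct.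

Before any energy, we fix the setting, unless another is named: electronic energy, ωB97M-V/def2-TZVP//B3LYP-D3(BJ)/def2-SVP, the gas phase, with a barrier measured from the separated molecules. With that fixed, the step carries a 15.4 kcal/mol barrier in electronic energy above the separated molecules at ωB97M-V/def2-TZVP//B3LYP-D3(BJ)/def2-SVP in the gas phase.

Where does this count start? At the separated molecules. But the two partners can also settle into a complex, and that minimum is a starting point of its own. What do you get from there? You get a 21.6 kcal/mol barrier in electronic energy above the complex of the two partners at ωB97M-V/def2-TZVP//B3LYP-D3(BJ)/def2-SVP in the gas phase. How far apart do the two zeros lie? Counted from the complex of the two partners the barrier in electronic energy at B3LYP-D3(BJ)/def2-SVP in the gas phase is 9.0 kcal/mol higher than counted from the separated molecules. Keep basis-set superposition in mind: with a double-zeta basis, partners that sit close use each other's basis functions, so the complex and the saddle point both come out a few kcal/mol too low relative to the separated molecules.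

Now leave every geometry as it stands and take up the next question. What happens to the number? The barrier in electronic energy above the separated molecules in the gas phase, always with the saddle point and the minima on both sides as optimised at B3LYP-D3(BJ)/def2-SVP, comes to 10.9 kcal/mol at B3LYP-D3(BJ)/def2-SVP, 13.2 kcal/mol at PBE0-D3(BJ)/def2-TZVP, 14.7 kcal/mol at ωB97X-D/def2-SVP, 18.5 kcal/mol at ωB97X-D/def2-TZVP and 15.4 kcal/mol at ωB97M-V/def2-TZVP. For the comparison with the level of the geometries, in electronic energy in the gas phase, the change from B3LYP-D3(BJ)/def2-SVP to PBE0-D3(BJ)/def2-TZVP//B3LYP-D3(BJ)/def2-SVP raises the barrier, counted from the separated molecules, by 2.3 kcal/mol. Stay with that reference: in electronic energy in the gas phase, the change from B3LYP-D3(BJ)/def2-SVP to ωB97X-D/def2-SVP//B3LYP-D3(BJ)/def2-SVP raises the barrier, counted from the separated molecules, by 3.8 kcal/mol. The same reference serves once more, and in electronic energy in the gas phase, the change from B3LYP-D3(BJ)/def2-SVP to ωB97X-D/def2-TZVP//B3LYP-D3(BJ)/def2-SVP raises the barrier, counted from the separated molecules, by 7.6 kcal/mol.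

Last comes the medium. What does a continuum around the molecules do to the count? Going from the gas phase to a conductor-like polarizable continuum model of toluene at B3LYP-D3(BJ)/def2-SVP, in electronic energy, raises the barrier, counted from the separated molecules, by 1.2 kcal/mol, and going from the gas phase to the SMD (solvation model based on density) continuum model of toluene at B3LYP-D3(BJ)/def2-SVP, in electronic energy, raises the barrier, counted from the separated molecules, by 1.4 kcal/mol. With the other solvent, going from the gas phase to a conductor-like polarizable continuum model of acetonitrile at B3LYP-D3(BJ)/def2-SVP, in electronic energy, raises the barrier, counted from the separated molecules, by 2.3 kcal/mol, while going from the gas phase to the SMD (solvation model based on density) continuum model of acetonitrile at B3LYP-D3(BJ)/def2-SVP, in electronic energy, raises the barrier, counted from the separated molecules, by 1.9 kcal/mol.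

Where does the step lead? It leads to `COC(=O)[C@@]1(C)N=NC(C)=C1C=O`. The step shows a reaction energy of -40.6 kcal/mol in electronic energy between the minima at the two ends of the path at B3LYP-D3(BJ)/def2-SVP in the gas phase. The path has a reaction energy of -46.1 kcal/mol in electronic energy between the minima at the two ends of the path at ωB97M-V/def2-TZVP//B3LYP-D3(BJ)/def2-SVP in the gas phase.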